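Student: Which bonds change in `Clc1cccc([C:7]2=[CH:1][CH2:8][CH:11]=[CH:9][CH2:3]2)c1>>Clc1cccc(-[c:7]2[cH:1][cH:8][cH:11][cH:9][cH:3]2)c1.[H][H]`, and how high is the barrier for it?

Tutor: H8-H3 has to be made, and H8-C8 and C3-H3 have to be broken. As drawn, from left to right, this step is a loss of dihydrogen from a cyclohexa-1,4-diene to an arene. Let us take the reactant atom by atom. It has one six-membered carbon ring that carries the substituent, and walking round that ring gives C7, C1, C8, C11, C9, C3 and back to C7. Two double bonds are drawn in it, C1-C7 and C9-C11. The two remaining ring carbons, C8 and C3, are methylene groups, three bonds apart along either way round the ring. C8 carries H8 and one further hydrogen; C3 carries H3 and one further hydrogen. C1, C11 and C9 each carry one hydrogen. C7 carries no hydrogen: it bears a phenyl ring with a chlorine at the meta position, counted from the carbon that joins the two rings. This aryl group stands on a doubly bonded carbon that is a direct neighbour of C3, while C8 is linked to C7 through C1. Neither C8 nor C3 bears anything but hydrogen beyond its ring neighbours. With H8 and H3 gone, C8-C1, C8-C11, C7-C3 and C3-C9, all single as drawn in the reactant, gain double-bond character, and C1-C7 and C9-C11, the two drawn double bonds, give up double-bond character. New in the product are an arene ring in place of the diene ring, a single hydrogen on each of C8 and C3, and a free molecule of dihydrogen, H8-H3.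

Both barriers are electronic energies in the gas phase, counted from the reactant at its lowest located minimum, on geometries from B3LYP-D3(BJ)/def2-SVP. 46.3 kcal/mol at B3LYP-D3(BJ)/def2-SVP, 49.5 kcal/mol at ωB97M-V/def2-TZVP: this step's barrier moves by +3.2 kcal/mol between the two. Its class, 73 steps computed alike, has a median of +3.6 kcal/mol for that change, with eight of ten from +3.2 kcal/mol to +4.0 kcal/mol: this step lies at the lower edge of that span. What to allow for on a next step of this class computed alike: 0.4 kcal/mol around the barrier at B3LYP-D3(BJ)/def2-SVP with the class's median added, as in eight of ten or more of these steps. This step's own sum, 49.9 kcal/mol, misses its barrier at ωB97M-V/def2-TZVP by 0.4 kcal/mol: within the allowance.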